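The case to be discussed is the step `C[C@H:5]([OH:8])[N:7](O)[NH2:9]>>C[C@@H:5]([NH2:9])[N:7](O)[OH:8]`. As drawn, C5 carries a methyl group, a hydrogen, the hydroxyl oxygen O8 and the neighbouring N7. N7 in turn carries a second hydroxyl group, which plays no part in the change, and the amino nitrogen N9. Comparing the two sides, O8 and N9 have exchanged places between the same two central atoms. Two bonds form, C5-N9 and N7-O8, and two break, C5-O8 and N7-N9. The reacting atoms make up a ring of four atoms at the transition state.

The forecaster reasoned that four bonds changing at so small a ring should be costly. It expected the lone pairs of the two migrating groups to soften that cost somewhat. It also argued that no pi system would help, since both central atoms are saturated. The forecaster expected O8 to sit roughly midway between C5 and N7. It reasoned that the nitrogen lone pair and the small ring should favour an early contact with the incoming oxygen. On that picture N7-O8 would be the shorter of the two oxygen distances and would be further along than C5-O8.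

The reactant has C5-O8 measuring 1.40 Å at the reactant end of the path and N7-N9 measuring 1.38 Å. The optimised transition state has 1.87 Å for C5-N9 and 2.11 Å for N7-O8 and 1.94 Å for C5-O8 and 2.06 Å for N7-N9 at the transition state. The product has C5-N9 measuring 1.44 Å at the product end of the path and N7-O8 measuring 1.40 Å. The blind forecast of 1.95 Å for C5-O8 at the transition state was 0.01 Å too long, which counts as a hit. Turning to the oxygen's contact with nitrogen, the forecast of 1.85 Å for N7-O8 was 0.26 Å too short.

How far has each bond come at the saddle point? The charges are IAO charges and the bond orders are of Wiberg's kind, in the IAO basis, at B3LYP-D3(BJ)/def2-SVP. At O8, C5-O8 has made 68% of its change in bond order at the transition state, and N7-O8 has made 26% of its change in bond order. The blind forecast that N7-O8 would be further along than C5-O8 at the transition state does not hold: at the transition state, C5-O8 is further along than N7-O8. Along the path C5-O8 changes before N7-O8. At N9, N7-N9 has made 64% of its change in bond order at the transition state, and C5-N9 has made 42% of its change in bond order. On average the four forming and breaking bonds stand at 50% of their change in bond order, and the saddle point is central. Set side by side, the bond order of C5-N9 at the transition state, 0.44, is larger than that of N7-O8, 0.29, and the bond order of N7-N9 at the transition state, 0.42, is larger than that of C5-O8, 0.34. The path has a single stage.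

What charge do the two atoms that change partners carry on the way? The calculation has O8 with a charge of -0.53 e at the reactant end of the path, and then O8 with a charge of -0.69 e at the transition state. Its figures for the amino nitrogen are N9 with a charge of -0.43 e at the reactant end of the path, and then N9 with a charge of -0.58 e at the transition state.

There remains the height of the climb. The level is ωB97M-V/def2-TZVP//B3LYP-D3(BJ)/def2-SVP in the gas phase and the energies are given in electronic energy, unless something else is named; a barrier is counted from the minimum at the reactant end of the path. For this exchange the calculation gives a barrier of 98.8 kcal/mol in electronic energy above the minimum at the reactant end of the path at ωB97M-V/def2-TZVP//B3LYP-D3(BJ)/def2-SVP in the gas phase. The blind forecast of 48.0 kcal/mol for the barrier in electronic energy above the minimum at the reactant end of the path at ωB97M-V/def2-TZVP//B3LYP-D3(BJ)/def2-SVP in the gas phase was 50.8 kcal/mol too low. The path ends with an 11.6 kcal/mol reaction energy in electronic energy between the minima at the two ends of the path at ωB97M-V/def2-TZVP//B3LYP-D3(BJ)/def2-SVP in the gas phase.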